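The bond to be made and the bond to be broken stand in the reaction `C[N:4]([SiH3:9])[C:2](c1cccc(C(F)(F)F)c1)=[O:1]>>C/[N:4]=[C:2](\c1cccc(C(F)(F)F)c1)[O:1][SiH3:9]`: Si9-O1 forms and Si9-N4 breaks. The step drawn here, read from left to right, is a 1,3-shift of a silyl group from nitrogen to oxygen. The reactant is a neutral tertiary amide. Its nitrogen, N4, carries three groups and no hydrogen: a methyl group, the silyl group with Si9, and the carbonyl carbon C2. C2 in turn has a double bond to O1, a single bond to N4, and a bond to a benzene ring. That ring carries a trifluoromethyl group in the meta position relative to C2. O1 is bonded to C2 alone in the reactant. Si9 has three hydrogens, and its fourth bond goes to N4. The atoms N4, C2 and O1 make a chain of three, and Si9 stands at its nitrogen end.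

In the same step, N4-C2 rises to a double bond, and C2-O1 drops to a single bond. The methyl group, the benzene ring, the trifluoromethyl group and the three hydrogens on Si9 all keep their bonds as drawn, and C2 has the same three neighbours on both sides of the arrow. The product is a neutral silyl imidate. New in it are the bond from Si9 to O1 and the double bond between N4 and C2: O1 now bears the silyl group, and N4 bears the methyl group and C2 alone. As drawn, the methyl group on N4 and O1 stand on opposite sides of that double bond.

The geometries come from B3LYP-D3(BJ)/def2-SVP; the barriers, electronic energies in the gas phase, count from the reactant at its lowest located minimum. -0.8 kcal/mol: by so much this step's barrier moves from M06-2X/def2-TZVP, 11.3 kcal/mol, to ωB97M-V/def2-TZVP, 10.5 kcal/mol. That move has a median of -1.3 kcal/mol in its class (77 steps computed alike) and runs from -1.7 kcal/mol to -0.8 kcal/mol in eight of ten: this step lies at the upper edge of that span. A next step of this class computed alike: its barrier at M06-2X/def2-TZVP plus the class's median, give or take 0.5 kcal/mol, is what to expect at ωB97M-V/def2-TZVP: it held in eight of ten or more of these steps. For this step too the sum came within the allowance: 10.0 kcal/mol, 0.5 kcal/mol from its barrier at ωB97M-V/def2-TZVP.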